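Two paths leave from one and the same pair of structures, `C=C/[CH:9]=[N+:5](/C)[CH2-:8]` and `C[C:4]#[C:6]C(F)F`, and they part over which end joins which. Reading the drawings comes ahead of any energy. In the structure with nitrogen, N5 bears a methyl group and a positive formal charge. C9 carries the vinyl group and is drawn double to N5. C8 is a methylene end with a negative formal charge. In the other structure, C4 carries a methyl group, C6 carries the difluoromethyl group, and the two carbons share a triple bond.

C9 and C8 each need a carbon of that triple bond, and two pairings exist. Path 2 is drawn as `C=C/[CH:9]=[N+:5](/C)[CH2-:8].C[C:4]#[C:6]C(F)F>>C=C[C@H:9]1[N:5](C)[CH2:8][C:4](C)=[C:6]1C(F)F`: C9-C6 forms and C8-C4 forms. Path 1 is drawn as `C=C/[CH:9]=[N+:5](/C)[CH2-:8].C[C:4]#[C:6]C(F)F>>C=C[C@@H:9]1[N:5](C)[CH2:8][C:6](C(F)F)=[C:4]1C`: C9-C4 forms and C8-C6 forms. Each product holds a ring of five atoms, made up of C9, N5, C8, C4 and C6. On both paths C9-N5 drops to a single bond, and C4-C6 is drawn triple at the start and double in the ring. The products differ in one respect: the carbon bonded to C9 bears the difluoromethyl group on path 2 and the methyl group on path 1.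

The drawings show which atoms join, and there they stop. A sceptic wants three things that they cannot supply. How far have the new bonds come at each transition state? How high is each barrier? And are the two barriers really apart?

Progress needs a yardstick, and here it is this: the bond orders are of Wiberg's kind, in the IAO basis, at B3LYP-D3(BJ)/def2-SVP. Take path 2, where the reacting atoms form a ring of five atoms at the transition state. Of its two new bonds, C9-C6 stands at 16% of its change in bond order at the transition state of path 2, and C8-C4 stands at 24% of its change in bond order. Path 1 has the other pairing, again with a ring of five reacting atoms at the transition state, and it faces the same question. There, C9-C4 stands at 16% of its change in bond order at the transition state of path 1, and C8-C6 stands at 24% of its change in bond order.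

Where on its path does each saddle point stand? In the calculation, the transition state is early in both paths. Do the two paths differ in how their bonds have come along? The two paths are about the same in the mean share of their change in bond order that the two forming bonds have made and the synchronicity, all at the transition state.

Energies are the next demand, and their terms must be fixed ahead of the first value: here the level is ωB97M-V/def2-TZVP//B3LYP-D3(BJ)/def2-SVP in the gas phase, energies are told in electronic energy and a barrier is measured from the complex of the two partners, save where something else is named. How high is each barrier, then? The barrier in electronic energy above the complex of the two partners at ωB97M-V/def2-TZVP//B3LYP-D3(BJ)/def2-SVP in the gas phase on path 1, 5.7 kcal/mol, and that on path 2, 5.5 kcal/mol, are about the same.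

Does a real gap separate the two values? The barrier in electronic energy above the complex of the two partners at ωB97M-V/def2-TZVP//B3LYP-D3(BJ)/def2-SVP in the gas phase of path 2 and that of path 1 lie 0.2 kcal/mol apart, which counts as about the same. What verdict does that leave on the fork? Path 2 and path 1 lie too close to name a winner.

Do the two paths part at their far ends, once each ring has closed? The reaction energy in electronic energy between the minima at the two ends of the path at ωB97M-V/def2-TZVP//B3LYP-D3(BJ)/def2-SVP in the gas phase on path 1, -76.6 kcal/mol, and that on path 2, -76.8 kcal/mol, are about the same.

One check is left: what do the barriers come to at the level that optimised the geometries? Path 2 has a 5.4 kcal/mol barrier in electronic energy above the complex of the two partners at B3LYP-D3(BJ)/def2-SVP in the gas phase on path 2. Path 1 has a 5.2 kcal/mol barrier in electronic energy above the complex of the two partners at B3LYP-D3(BJ)/def2-SVP in the gas phase on path 1.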